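Let us begin with the groups on the reacting atoms in `O=c1o[cH:6][cH:5][cH:3][cH:9]1.CN(C)/[CH:4]=[CH:2]/C#N>>CN(C)[C@@H:4]1[C@@H:6]2OC(=O)[C@@H:9]([CH:3]=[CH:5]2)[C@H:2]1C#N`. On the six-membered ring, C6 carries the ring oxygen and C9 sits next to the carbonyl carbon. On the alkene, C4 carries the dimethylamino group and C2 carries the cyano group. Two new bonds close, C9-C2 and C6-C4. In the same step C2-C4, C9-C3 and C5-C6 drop to single bonds, and C3-C5 rises to a double bond. The step drawn here, read from left to right, is a Diels-Alder reaction of a 2-pyrone with an alkene.

What would we expect from these structures alone? The forecaster reasoned that the ring would be the electron-poor partner and that the dimethylamino group would push density into the alkene. It reasoned that the cyano group on C2 would temper that donation. The forecaster judged that joining C6 to C4 would go against the pairing a simple polar picture would prefer. The forecaster argued that the ring would have to give up delocalization and that the nitrogen would have to give up its conjugation with the alkene. Both costs should raise the barrier. On the reaction energy, the forecaster reasoned that turning two pi bonds into two sigma bonds would pay strongly. It expected lost delocalization, lost conjugation and the cost of the new bridge to offset part of that gain. The step should still run downhill.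

Now we fix our convention: energies are given in electronic energy at ωB97M-V/def2-TZVP//B3LYP-D3(BJ)/def2-SVP in the gas phase and a barrier is counted from the separated molecules, unless something else is named. For this saddle point the calculation gives a 27.9 kcal/mol barrier at ωB97M-V/def2-TZVP//B3LYP-D3(BJ)/def2-SVP in the gas phase, in electronic energy, above the separated molecules. The blind forecast of 25.0 kcal/mol for the barrier in electronic energy above the separated molecules at ωB97M-V/def2-TZVP//B3LYP-D3(BJ)/def2-SVP in the gas phase came out 2.9 kcal/mol too low.

Let us walk through the kinds of energy on the board. Our first entry is a 29.1 kcal/mol barrier at ωB97M-V/def2-TZVP//B3LYP-D3(BJ)/def2-SVP in the gas phase, in electronic energy with zero-point energy, above the separated molecules. The enthalpy of activation is the heat content of the saddle point minus that of the separated molecules, with zero-point and thermal energy included. For this step we write down a 28.3 kcal/mol barrier at ωB97M-V/def2-TZVP//B3LYP-D3(BJ)/def2-SVP in the gas phase, in enthalpy, above the separated molecules. Turning to free energy, we have a 43.0 kcal/mol barrier at ωB97M-V/def2-TZVP//B3LYP-D3(BJ)/def2-SVP in the gas phase, in free energy (harmonic, 1 atm), above the separated molecules. With the low modes treated after Grimme, we have a 43.5 kcal/mol barrier at ωB97M-V/def2-TZVP//B3LYP-D3(BJ)/def2-SVP in the gas phase, in free energy (low modes after Grimme, 1 atm), above the separated molecules. Changing the standard state, we note a 41.1 kcal/mol barrier at ωB97M-V/def2-TZVP//B3LYP-D3(BJ)/def2-SVP in the gas phase, in free energy (harmonic, 1 M), above the separated molecules and a 41.6 kcal/mol barrier at ωB97M-V/def2-TZVP//B3LYP-D3(BJ)/def2-SVP in the gas phase, in free energy (low modes after Grimme, 1 M), above the separated molecules.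

Now we keep the geometries and change the method. Level after level on the same structures (the saddle point and the minima on both sides, from B3LYP-D3(BJ)/def2-SVP), the barrier in electronic energy above the separated molecules in the gas phase reads 24.3 kcal/mol at B3LYP-D3(BJ)/def2-SVP, 29.0 kcal/mol at B3LYP-D3(BJ)/def2-TZVP, 24.8 kcal/mol at PBE0-D3(BJ)/def2-TZVP, 28.4 kcal/mol at ωB97X-D/6-311+G(d,p) and 27.9 kcal/mol at ωB97M-V/def2-TZVP. Against the level of the geometry itself, from B3LYP-D3(BJ)/def2-SVP to B3LYP-D3(BJ)/def2-TZVP//B3LYP-D3(BJ)/def2-SVP the barrier, counted from the separated molecules, rises by 4.7 kcal/mol; both barriers are in electronic energy in the gas phase. The second comparison runs this way: from B3LYP-D3(BJ)/def2-SVP to PBE0-D3(BJ)/def2-TZVP//B3LYP-D3(BJ)/def2-SVP the barrier, counted from the separated molecules, moves by 0.5 kcal/mol: the two values count as about the same; both barriers are in electronic energy in the gas phase. The third runs this way: from B3LYP-D3(BJ)/def2-SVP to ωB97X-D/6-311+G(d,p)//B3LYP-D3(BJ)/def2-SVP the barrier, counted from the separated molecules, rises by 4.1 kcal/mol; both barriers are in electronic energy in the gas phase.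

Where does the step lead? We find a reaction energy of -6.1 kcal/mol at ωB97M-V/def2-TZVP//B3LYP-D3(BJ)/def2-SVP in the gas phase, in electronic energy, between the minima at the two ends of the path. We also note a reaction energy of 3.8 kcal/mol at B3LYP-D3(BJ)/def2-SVP in the gas phase, in electronic energy, between the minima at the two ends of the path. The separated molecules give a reaction energy of -16.6 kcal/mol at ωB97M-V/def2-TZVP//B3LYP-D3(BJ)/def2-SVP in the gas phase, in electronic energy, between the separate, relaxed molecules of the two sides. The blind forecast of -21.0 kcal/mol for the reaction energy in electronic energy between the separate, relaxed molecules of the two sides at ωB97M-V/def2-TZVP//B3LYP-D3(BJ)/def2-SVP in the gas phase came out 4.4 kcal/mol too low.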